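The question is how high the barrier lies for `C[CH:9]=[N+:3]=[N-:7].CC(C)[C:4]#[CH:2]>>CC(C)[C:4]1=[CH:2][N:7]=[N:3][C@H:9]1C` and what its transition state looks like.

The forecaster could see the structures, the bonds that change, the level and the medium; every number of the calculation stayed hidden from it. The step drawn here, read from left to right, is a 1,3-dipolar cycloaddition of a diazo compound to an alkyne. Partner A is `C[CH:9]=[N+:3]=[N-:7]`, which bears N3, N7 and C9, and partner B is `[CH:2]#[C:4]C(C)C`, which bears C2 and C4. In partner A, C9 carries a methyl group and a hydrogen, N3 stands in the middle of the chain and N7 is its end. In partner B, C2 is the terminal alkyne carbon with its hydrogen, and C4 carries the isopropyl group. The new bonds are C9-C4 and N7-C2, so two bonds form and a ring of five atoms closes: C9, N3, N7, C2 and C4. In the drawn product C9-N3 drops to a single bond, C4-C2 is a double bond and C9 is a ring carbon bearing the methyl group and one hydrogen.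

The forecaster reasoned that the diazo unit must bend and the alkyne must distort on the way to the transition state. It reasoned that C9 would electronically prefer C2 over C4, so that this pairing would work against the electronics. The forecaster expected the methyl group on C9 and the isopropyl group on C4 to cost further energy as C9-C4 closes. It concluded that the barrier should carry all of these costs. The forecaster expected C9-C4 to be the shorter forming bond, since C9 should be the more nucleophilic end of the dipole. N7-C2 would then stay the longer of the two. The forecaster judged that both distances would remain far from their final values. It also expected a modestly bent alkyne and a diazo unit with much of its linear character. From this the forecaster inferred that the transition state should be early on the path.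

Now the calculation. The path runs in one stage, and the saddle point has a single imaginary frequency of 460i cm-1. Unless something else is named, an energy here is an electronic energy at ωB97M-V/def2-TZVP on geometries from B3LYP-D3(BJ)/def2-SVP in the gas phase and a barrier is counted from the separated molecules. For the climb to the saddle point the calculation gives a barrier that comes to 16.4 kcal/mol in electronic energy above the separated molecules at ωB97M-V/def2-TZVP//B3LYP-D3(BJ)/def2-SVP in the gas phase. The blind forecast of 21.0 kcal/mol for the barrier in electronic energy above the separated molecules at ωB97M-V/def2-TZVP//B3LYP-D3(BJ)/def2-SVP in the gas phase was 4.6 kcal/mol too high. For the whole step it yields a reaction energy of -58.5 kcal/mol in electronic energy between the separate, relaxed molecules of the two sides at ωB97M-V/def2-TZVP//B3LYP-D3(BJ)/def2-SVP in the gas phase.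

Next comes the geometry of the two forming bonds. The optimised structure has a C9-C4 distance of 2.26 Å at the transition state, set against a C9-C4 distance of 1.50 Å at the product end of the path. The blind forecast of 2.25 Å for C9-C4 at the transition state was 0.01 Å too short, which counts as a hit. The nitrogen-carbon bond comes in at an N7-C2 distance of 2.33 Å, set beside an N7-C2 distance of 1.43 Å at the product end of the path. The blind forecast of 2.40 Å for N7-C2 at the transition state was 0.07 Å too long, which counts as a hit.

What happens to the bonds and the electrons at this point? The bond orders are of Wiberg's kind, in the IAO basis and the charges are IAO charges, at B3LYP-D3(BJ)/def2-SVP. The bonds already present in the partners stand at C9-N3 with a bond order of 1.31 at the transition state, C4-C2 with a bond order of 2.58 and N3-N7 with a bond order of 2.28. Charge passes between the molecules as well: partner A has given up 0.10 e of charge at the transition state, and partner B has taken up 0.10 e of charge at the transition state. The motion across the saddle point divides up too: C9-C4 makes up 62% of the stretching of the two forming bonds in the imaginary mode, and N7-C2 makes up 38% of the stretching of the two forming bonds in the imaginary mode.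

How far have the new bonds come? The bond order of C9-C4 at the transition state, 0.29, and that of N7-C2, 0.26, are about the same. Counted as progress, C9-C4 has covered 29% of the way to its product bond order at the transition state, and N7-C2 has covered 23% of the way to its product bond order. The two forming bonds have made 26% of their change in bond order on average, with a synchronicity of 0.88 at the transition state. The blind forecast that the transition state would be early holds: this is an early transition state.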